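Which bonds change in `C[N+:9](C)([CH2:2][C:1](F)=[CH2:7])[O-:5]>>C[N:9](C)[O:5][CH2:7][C:1](F)=[CH2:2]`, and what is each molecule on the two sides?

C7-O5 has to form and C2-N9 has to break. As drawn, from left to right, this step is a [2,3]-Meisenheimer rearrangement of an allylic amine oxide. On the left, N9 bears a formal plus charge and O5 a formal minus charge, and N9 also carries two methyl groups. The allyl chain is attached to N9 through the methylene carbon C2. It continues to C1, which bears the fluorine, and ends at the terminal methylene carbon C7, with the double bond drawn between C1 and C7. On the right stands a neutral molecule with no formal charges, in which O5 links N9 to C7. C7-C1 drops to a single bond, and C1-C2 rises to a double bond. The terminal methylene carbon of the product is C2, and the fluorine-bearing C1 is one of the two alkene carbons on both sides.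

Both reaction energies are taken between the reactant and the product, each at its lowest located minimum, the reactant side's energy being taken off the product side's; geometries, harmonic frequencies and energies are all computed at B3LYP-D3(BJ)/def2-SVP in the gas phase; the class is one in which one molecule becomes another; 298.15 K, every species an ideal gas at 1 atm; the entropy term means minus the temperature times the entropy of the product side less that of the reactant side, so lost entropy shows as a plus. This step's reaction energy is -17.0 kcal/mol in electronic energy and -18.3 kcal/mol in free energy: a correction of -1.3 kcal/mol. The entropy term, taken alone, is -1.1 kcal/mol: the number of molecules does not change, so translation stays and most of rotation too; beside the entropy term stands -0.2 kcal/mol of zero-point energy and thermal enthalpy. Class aside, over 17,607 computed steps in which one molecule becomes another, none larger than 26 non-hydrogen atoms, the median correction is +0.1 kcal/mol, four in five from -1.6 kcal/mol to +3.1 kcal/mol; a step of an unknown class can go by the rule by the count of molecules: its electronic reaction energy alone, with a margin of 3.0 kcal/mol. Taken by itself, this class has 91 counted steps with a median correction of -1.8 kcal/mol, and -2.5 kcal/mol to -1.0 kcal/mol holds four in five; this step lies inside that range. The class's own rule puts the reaction energy in free energy of a further step of the class at its electronic reaction energy less 1.8 kcal/mol, margin 0.8 kcal/mol (how far that range reaches from its median: at least four in five of the counted steps stay within that margin); both margins are on the correction between the two kinds of energy, neither on the level's own error. On this step the rule by the count of molecules adds nothing: -17.0 kcal/mol against -18.3 kcal/mol computed, 1.3 kcal/mol apart, inside the count's margin of 3.0 kcal/mol. With the class known, -17.0 kcal/mol less 1.8 kcal/mol comes to -18.8 kcal/mol, which leaves 0.5 kcal/mol to the computed -18.3 kcal/mol, inside the class's margin of 0.8 kcal/mol; on this step the class's rule is the closer of the two.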